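Here is a fork for you to work through. Both paths start from one and the same molecule, `OC/[C:10]([CH:11]=[CH2:2])=[CH:5]/[CH:7]=[CH:4]\[CH3:6]`, and both take the same hydrogen, H6, off the same methyl carbon, C6. Read the chain with me. C6 is bonded to C4, C4 is double-bonded to C7, C7 is bonded to C5, and C5 is double-bonded to C10. C10 carries a hydroxymethyl group and a vinyl group, and that vinyl group is C11 double-bonded to the terminal carbon C2. So you have three double bonds in a row, with single bonds between them, and a methyl group at one end.

What do the two paths share in their bonds? In both, H6-C6 breaks. In both, C6-C4 rises to a double bond and C7-C5 rises to a double bond, while C4-C7 and C5-C10 drop to single bonds.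

Where do they part? At the atom that receives H6. Call C6 atom one and count along the chain: C10 is atom five and C2 is atom seven. That gives the two paths their names.

The one-seven hydrogen shift to EZ-alkenes is drawn as `OC/[C:10]([CH:11]=[CH2:2])=[CH:5]/[CH:7]=[CH:4]\[CH3:6]>>OC[C:10](=[CH:11]/[CH3:2])/[CH:5]=[CH:7]\[CH:4]=[CH2:6]`. Here H6-C2 forms. C10-C11 rises to a double bond and C11-C2 drops to a single bond, so the terminal carbon ends as a new methyl group. The product again has three double bonds in a row.

The one-five hydrogen shift to Z-alkene is drawn as `C=C/[C:10](CO)=[CH:5]\[CH:7]=[CH:4]/[CH3:6]>>C=C[C@H:10](CO)/[CH:5]=[CH:7]\[CH:4]=[CH2:6]`. Here H6-C10 forms, and C10 ends with four single bonds: to the former H6, to the hydroxymethyl group, to the vinyl group and to C5. The vinyl group keeps its double bond, and C10 now stands between it and the new pair of double bonds.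

What is open? How high is each barrier from the shared reactant? How far have the bonds come at each transition state? What tells the two transition states apart? Where do the two products lie? Keep those questions open until the calculation speaks.

A word on the bookkeeping: bond orders are Wiberg bond orders in the IAO basis and charges are IAO charges, at B3LYP-D3(BJ)/def2-SVP.

Follow the one-seven path to its transition state, with H6 on its way from C6 to C2. Which bond has come further, the one being lost or the one being made? H6-C6 and H6-C2 are about equally far along at the transition state of the one-seven hydrogen shift to EZ-alkenes path.

Now take the one-five path, with H6 on its way from C6 to C10. Where on the way does each saddle point stand? The transition state is central in both paths.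

Heights next. The setting, unless another is named: electronic energy, ωB97M-V/def2-TZVP//B3LYP-D3(BJ)/def2-SVP, the gas phase, with a barrier measured from the reactant at its lowest located minimum. How high are the two barriers? Going from the one-seven hydrogen shift to EZ-alkenes path to the one-five hydrogen shift to Z-alkene path raises the barrier in electronic energy above the reactant at its lowest located minimum at ωB97M-V/def2-TZVP//B3LYP-D3(BJ)/def2-SVP in the gas phase by 15.1 kcal/mol, from 28.4 kcal/mol to 43.5 kcal/mol. On the fork itself, the one-seven hydrogen shift to EZ-alkenes path is favoured over the one-five hydrogen shift to Z-alkene path, of the paths computed.

What tells the two transition states apart? Begin with the bonds and charges around the moving hydrogen: the two paths are about the same in the mean share of their change in bond order that the two forming and breaking bonds have made, the charge on H6, the charge on C6 and the synchronicity, all at the transition state. Now look at the carbon that receives H6, a different atom on each path. The one-seven path shows C2 with a charge of -0.33 e at the transition state of the one-seven hydrogen shift to EZ-alkenes path, and the one-five path shows C10 with a charge of -0.07 e at the transition state of the one-five hydrogen shift to Z-alkene path.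

And the products? You have `C=C/C=C\C(=C/C)CO` on one side and `C=C/C=C\[C@H](C=C)CO` on the other. The reaction energy in electronic energy between the reactant and the product, each at its lowest located minimum at ωB97M-V/def2-TZVP//B3LYP-D3(BJ)/def2-SVP in the gas phase on the one-seven hydrogen shift to EZ-alkenes path, 1.8 kcal/mol, is lower than that on the one-five hydrogen shift to Z-alkene path, 4.3 kcal/mol.

Here is one more pair of barriers, for you to set beside the pair you already have. The barrier in electronic energy above the reactant at its lowest located minimum at B3LYP-D3(BJ)/def2-SVP in the gas phase on the one-five hydrogen shift to Z-alkene path, 42.3 kcal/mol, is higher than that on the one-seven hydrogen shift to EZ-alkenes path, 22.8 kcal/mol.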